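Question: for the step `C=[C:4](C)[C:1](=O)[O:8][C:5](C)=O>>C=[C:4](C)[C:5](C)=O.O=[C:1]=[O:8]`, how high is the barrier, and by how much does the number differ from one level of theory to another?

One new bond has to be made, C5-C4, and two have to be broken, C1-C4 and C5-O8, while C1-O8 rises to a double bond. In the drawn reactant, C1 is the carbonyl carbon that links the alkene carbon C4 to the bridging oxygen O8. C5 is the carbonyl carbon on the other side of O8 and carries a methyl group. C4 bears a methylene end and a methyl group. In the product, C5 is bonded to C4 and keeps its methyl group and its carbonyl oxygen, and C1 and O8 leave as carbon dioxide with the other oxygen of C1. At the saddle point the reacting atoms C1, C4, C5 and O8 form a ring of four atoms.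

The saddle point and the minima on both sides were optimised at B3LYP-D3(BJ)/def2-SVP in the gas phase. Two other levels are single points on those structures: B3LYP/def2-SVP and M06-2X/def2-TZVP. What barrier does the level of the geometry give? What do the two single points give for the same saddle point? And by how much does each differ from the level of the geometry?

Unless something else is named, an energy here is an electronic energy at B3LYP-D3(BJ)/def2-SVP in the gas phase, and a barrier is counted from the minimum at the reactant end of the path. The optimised saddle point has a 58.5 kcal/mol barrier in electronic energy above the minimum at the reactant end of the path at B3LYP-D3(BJ)/def2-SVP in the gas phase. The first single point yields a 61.4 kcal/mol barrier in electronic energy above the minimum at the reactant end of the path at B3LYP/def2-SVP//B3LYP-D3(BJ)/def2-SVP in the gas phase. The second single point yields a 65.0 kcal/mol barrier in electronic energy above the minimum at the reactant end of the path at M06-2X/def2-TZVP//B3LYP-D3(BJ)/def2-SVP in the gas phase.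

Now the reaction energies. For the optimised minima the calculation has a reaction energy of -8.4 kcal/mol in electronic energy between the minima at the two ends of the path at B3LYP-D3(BJ)/def2-SVP in the gas phase. The first single point yields a reaction energy of -7.2 kcal/mol in electronic energy between the minima at the two ends of the path at B3LYP/def2-SVP//B3LYP-D3(BJ)/def2-SVP in the gas phase. The second single point yields a reaction energy of -8.2 kcal/mol in electronic energy between the minima at the two ends of the path at M06-2X/def2-TZVP//B3LYP-D3(BJ)/def2-SVP in the gas phase.

Now the shifts against the level of the geometry, in the same order of levels. At B3LYP-D3(BJ)/def2-SVP, in electronic energy, the D3(BJ) dispersion term lowers the barrier, counted from the minimum at the reactant end of the path, by 2.9 kcal/mol. The remaining level has another functional and another basis set. In electronic energy in the gas phase, the change from B3LYP-D3(BJ)/def2-SVP to M06-2X/def2-TZVP//B3LYP-D3(BJ)/def2-SVP raises the barrier, counted from the minimum at the reactant end of the path, by 6.5 kcal/mol.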